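Let us start at the board with what is drawn. The reactant is `C/[C:6](=[C:7](\[O-:3])[CH2:2]N)[NH+:4]=[CH2:1]`. C6 carries a methyl group and is joined to the iminium nitrogen N4, whose other partner is the terminal methylene C1. C7, doubly bonded to C6, bears the oxide O3 and the methylene C2, and C2 in turn holds a primary amino group. The formal charges are a plus on N4 and a minus on O3.

The product is `C[C:6](=[C:7]=[O:3])[NH:4][CH2:1][CH2:2]N`. Reading one drawing against the other, C2 leaves C7 and ends up on C1: C1-C2 forms and C2-C7 breaks. C1-N4 drops to a single bond, and C7-O3 rises to a double bond. The aminomethyl group has migrated from the carbon next to oxygen to the methylene at the other end, and both formal charges are gone.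

What we want to know is how high the saddle point for this migration lies, and how the number depends on the level that is named beside it. The convention comes before any energy: energies are given in electronic energy at B3LYP-D3(BJ)/def2-SVP in the gas phase, unless something else is named, and a barrier is counted from the minimum at the reactant end of the path. The saddle point and the minima on both sides were optimised there, and the other levels are single points on those geometries.

For the geometry's own level, the calculation finds a barrier in electronic energy above the minimum at the reactant end of the path at B3LYP-D3(BJ)/def2-SVP in the gas phase that comes to 46.9 kcal/mol. The reactant and product ends are separated by a reaction energy in electronic energy between the minima at the two ends of the path at B3LYP-D3(BJ)/def2-SVP in the gas phase that comes to -2.4 kcal/mol.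

Now we go through the other levels by name. With the same basis set we have a barrier in electronic energy above the minimum at the reactant end of the path at B3LYP/def2-SVP//B3LYP-D3(BJ)/def2-SVP in the gas phase that comes to 47.9 kcal/mol. Its companion is a reaction energy in electronic energy between the minima at the two ends of the path at B3LYP/def2-SVP//B3LYP-D3(BJ)/def2-SVP in the gas phase that comes to -2.9 kcal/mol.

Next on our board we write a barrier in electronic energy above the minimum at the reactant end of the path at M06-2X/def2-TZVP//B3LYP-D3(BJ)/def2-SVP in the gas phase that comes to 45.4 kcal/mol. As for the shift, set against B3LYP-D3(BJ)/def2-SVP, M06-2X/def2-TZVP//B3LYP-D3(BJ)/def2-SVP lowers the barrier, counted from the minimum at the reactant end of the path, by 1.5 kcal/mol, both in electronic energy in the gas phase. The two ends of the path are then separated by a reaction energy in electronic energy between the minima at the two ends of the path at M06-2X/def2-TZVP//B3LYP-D3(BJ)/def2-SVP in the gas phase that comes to -9.1 kcal/mol.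

The remaining level yields a barrier in electronic energy above the minimum at the reactant end of the path at ωB97M-V/def2-TZVP//B3LYP-D3(BJ)/def2-SVP in the gas phase that comes to 43.9 kcal/mol, and beside it stands a reaction energy in electronic energy between the minima at the two ends of the path at ωB97M-V/def2-TZVP//B3LYP-D3(BJ)/def2-SVP in the gas phase that comes to -10.6 kcal/mol. For this shift, set against B3LYP-D3(BJ)/def2-SVP, ωB97M-V/def2-TZVP//B3LYP-D3(BJ)/def2-SVP lowers the barrier, counted from the minimum at the reactant end of the path, by 3.0 kcal/mol, both in electronic energy in the gas phase.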